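What actually changes in this molecule, and how far does its barrier depend on the kind of calculation?

Take the groups at the reacting atoms in `CCOC(=O)[C:7](=[CH2:1])[CH2:6][S@:9](C)=[O:5]>>CCOC(=O)[C:7]([CH2:1][O:5][S:9]C)=[CH2:6]` one at a time. C7 is an alkene carbon that bears the ethyl ester group, and a double bond joins it to C1, a methylene end with nothing else on it. C6 is a methylene group on C7, and it links the alkene to sulfur. S9 holds three things: C6, a methyl group and O5, the last drawn with a double bond. The drawing also gives S9 as a stereocentre with a stated configuration. As drawn, from left to right, this step is a [2,3]-sigmatropic rearrangement of an allylic sulfoxide or selenoxide (the Mislow-Evans type).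

Five atoms take part: C1, C7, C6, S9 and O5. The ester group stays on C7 and the methyl group stays on S9. A new bond joins oxygen to the methylene end of the alkene: C1-O5 forms. On the other side of sulfur, C6-S9 breaks, and sulfur has no bond left to C6. Three further bonds change in the same step. C1-C7 drops to a single bond, C7-C6 rises to a double bond, and S9-O5 drops to a single bond. At the saddle point, the reacting atoms form a ring of five atoms.

The product is a sulfenate ester. What is new in it is the oxygen link between carbon and sulfur: C1 now bears O5, and S9 bears only O5 and the methyl group, with no stereocentre drawn there. C6 is now the methylene end of the alkene.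

Geometries from B3LYP-D3(BJ)/def2-SVP; on them electronic energies in the gas phase, barriers from the reactant at its lowest located minimum. The barrier of this step: 23.3 kcal/mol at M06-2X/def2-TZVP; 23.7 kcal/mol at ωB97M-V/def2-TZVP; the move, +0.4 kcal/mol. Over 99 steps of the class, computed alike, that change has a median of +0.4 kcal/mol; its middle eight tenths run from -0.2 kcal/mol to +1.0 kcal/mol: this step lies inside that span. Between M06-2X/def2-TZVP and ωB97M-V/def2-TZVP the class's median move is small, +0.4 kcal/mol: on a next step of this class computed alike it is the allowance that counts: 0.6 kcal/mol around the barrier at M06-2X/def2-TZVP with the median added, as in eight of ten or more of these steps. For this step too the sum came within the allowance: 23.7 kcal/mol, 0.0 kcal/mol from its barrier at ωB97M-V/def2-TZVP; taken as it is, the barrier at M06-2X/def2-TZVP misses that at ωB97M-V/def2-TZVP by 0.4 kcal/mol; this step is one of the 99 steps counted.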